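The forecaster could see the structures, the bonds that change, the level and the medium; it could see no number of the calculation. The step as drawn is `CC/[CH:7]=[N+:1](\C)[CH2-:6].C/[CH:5]=[CH:9]/OC(F)(F)F>>CC[C@@H:7]1[N:1](C)[CH2:6][C@@H:5](C)[C@@H:9]1OC(F)(F)F`.

As drawn, from left to right, this step is a 1,3-dipolar cycloaddition of an azomethine ylide to an alkene.

Partner A is `[CH2-:6]/[N+:1](C)=[CH:7]/CC`, which bears N1, C6 and C7, and partner B is `C/[CH:5]=[CH:9]/OC(F)(F)F`, which bears C5 and C9. In partner A, C6 is a bare methylene end and C7 carries an ethyl group, with N1 between them bearing a methyl group. In partner B, C5 carries a methyl group and C9 carries the trifluoromethoxy group. C7-C9 and C6-C5 form, and a ring of five atoms closes in the product.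

What barrier should such a pair have? The forecaster reasoned that a ylide with no stabilizing groups would be a reactive, strongly nucleophilic dipole. The forecaster judged that the trifluoromethyl group would deactivate the oxygen of partner B. The forecaster expected a low barrier that would still count, with substituents at the bonding carbons of both partners standing against it.

Which forming bond should be the shorter one? The forecaster pictured C6 as the most accessible end of the ylide and the most carbanion-like one. C6-C5 should then be the more advanced bond, with only a methyl group on C5. C7-C9 should trail, with the ethyl group on C7 and the trifluoromethoxy group on C9.

And the look of the transition state? The forecaster reasoned that a low barrier and a strongly exothermic step would give an early transition state. Both forming bonds should then be long relative to the product.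

What lengths does the calculation give? It follows the exo path, and the reacting atoms form a ring of five atoms at the transition state. Endo and exo go by the alkene's methyl group here, and not by its ether group. The optimised structure has a C7-C9 distance of 2.52 Å at the transition state. The forecast of 2.38 Å for C7-C9 is 0.14 Å shorter than the calculated value and counts as a hit. The second new bond stands at a C6-C5 distance of 2.53 Å. The forecast of 2.20 Å for C6-C5 is 0.33 Å shorter than the calculated value. The finished ring has a C7-C9 distance of 1.55 Å at the product end of the path and a C6-C5 distance of 1.56 Å.

Which way does charge flow between the partners? Among the frontier orbitals, the gap from the HOMO of partner A to the LUMO of partner B at B3LYP-D3(BJ)/def2-SVP, 4.0 eV, is smaller than the gap from the HOMO of partner B to the LUMO of partner A at B3LYP-D3(BJ)/def2-SVP, 7.2 eV. The bond orders are of Wiberg's kind, in the IAO basis and the charges are IAO charges, at B3LYP-D3(BJ)/def2-SVP. Partner A has given up 0.16 e of charge at the transition state, and partner B has taken up 0.16 e of charge at the transition state.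

How high is the climb? What follows is enthalpy at ωB97M-V/def2-TZVP on geometries from B3LYP-D3(BJ)/def2-SVP in the gas phase, with each barrier counted from the complex of the two partners, wherever nothing else is named. The whole step comes to a -66.5 kcal/mol reaction energy in enthalpy between the minima at the two ends of the path at ωB97M-V/def2-TZVP//B3LYP-D3(BJ)/def2-SVP in the gas phase. The saddle point comes with a 2.3 kcal/mol barrier in enthalpy above the complex of the two partners at ωB97M-V/def2-TZVP//B3LYP-D3(BJ)/def2-SVP in the gas phase. The blind forecast of 11.0 kcal/mol for the barrier in enthalpy above the complex of the two partners at ωB97M-V/def2-TZVP//B3LYP-D3(BJ)/def2-SVP in the gas phase lies 8.7 kcal/mol over the calculated value.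

How far have the bonds come at that point? Inside the partners, the transition state has a C7-N1 bond order of 1.35 at the transition state, a C6-N1 bond order of 1.32 and a C9-C5 bond order of 1.67. The new bonds show a C7-C9 bond order of 0.20 and a C6-C5 bond order of 0.22. At the transition state, C6-C5 and C7-C9 are about equally far along, with a synchronicity of 0.96 at the transition state. On average the two forming bonds stand at 18% of their change in bond order at the transition state. The blind forecast that the transition state would be early holds: this is an early transition state.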